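Notes to self on what "the barrier" of a single saddle point really is.

Start with the left side. The first molecule, `c1ccc([C:2]#[N+:5][S-:4])cc1`, has a phenyl group on C2, N5 next to C2, and S4 at the end of the chain, with the formal positive charge on N5 and the formal negative charge on S4. The second molecule, `CCO[C:7](C)=[CH2:8]`, has an ethoxy group and a methyl group on C7, and next to C7 sits C8, a methylene end. The right side is `CCO[C@@:7]1(C)[C:2](c2ccccc2)=[N:5][S:4][CH2:8]1`.

Reading across, C2-C7 forms and S4-C8 forms: two new bonds. C7-C8 drops to a single bond. C2-N5 is drawn triple on the left and double on the right. The product holds a five-membered ring. The step drawn here, read from left to right, is a 1,3-dipolar cycloaddition of a nitrile sulfide to an alkene.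

What I want straight in my head are the numbers one saddle point can carry. How high is it? Counted from where? How far does the number move when the method changes on the same geometries, and how far when a continuum surrounds the molecules?

Convention for everything below: the level is ωB97M-V/def2-TZVP//B3LYP-D3(BJ)/def2-SVP in the gas phase, the energies are given in electronic energy and a barrier is counted from the separated molecules, unless something else is named. With that fixed, the calculation finds a barrier of 17.2 kcal/mol in electronic energy above the separated molecules at ωB97M-V/def2-TZVP//B3LYP-D3(BJ)/def2-SVP in the gas phase.

The other place to start is the minimum at the reactant end of the path, the complex of the two partners. From that complex, the same saddle point carries a barrier of 22.1 kcal/mol in electronic energy above the complex of the two partners at ωB97M-V/def2-TZVP//B3LYP-D3(BJ)/def2-SVP in the gas phase.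

How far apart do the two zeros lie at the level the geometries come from? Counted from the complex of the two partners the barrier in electronic energy at B3LYP-D3(BJ)/def2-SVP in the gas phase is 8.0 kcal/mol higher than counted from the separated molecules. Keep basis-set superposition in mind: with a double-zeta basis, partners that sit close use each other's basis functions, so the complex and the saddle point both come out a few kcal/mol too low relative to the separated molecules.

Now the structures stay put and only the method changes. What does each method give? With the saddle point and the minima on both sides kept as optimised at B3LYP-D3(BJ)/def2-SVP, the barrier in electronic energy above the separated molecules in the gas phase comes to 11.0 kcal/mol at B3LYP-D3(BJ)/def2-SVP, 10.9 kcal/mol at B3LYP-D3(BJ)/6-31G(d), 15.3 kcal/mol at B3LYP-D3(BJ)/def2-TZVP, 14.3 kcal/mol at PBE0-D3(BJ)/def2-TZVP and 17.2 kcal/mol at ωB97M-V/def2-TZVP. Taking the shifts one at a time, with B3LYP-D3(BJ)/def2-SVP as the reference, B3LYP-D3(BJ)/6-31G(d)//B3LYP-D3(BJ)/def2-SVP moves the barrier, counted from the separated molecules, by no more than 0.1 kcal/mol, in electronic energy in the gas phase: the two values count as about the same. Next, with B3LYP-D3(BJ)/def2-SVP as the reference, B3LYP-D3(BJ)/def2-TZVP//B3LYP-D3(BJ)/def2-SVP gives a barrier, counted from the separated molecules, that is 4.3 kcal/mol higher, in electronic energy in the gas phase. Then, with B3LYP-D3(BJ)/def2-SVP as the reference, PBE0-D3(BJ)/def2-TZVP//B3LYP-D3(BJ)/def2-SVP gives a barrier, counted from the separated molecules, that is 3.3 kcal/mol higher, in electronic energy in the gas phase.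

Last comes the medium. How does the barrier respond to a continuum around the molecules? The barrier, counted from the separated molecules, rises by 3.6 kcal/mol on the way from the gas phase into a conductor-like polarizable continuum model of acetonitrile, at B3LYP-D3(BJ)/def2-SVP, in electronic energy, and the barrier, counted from the separated molecules, rises by 4.4 kcal/mol on the way from the gas phase into the SMD (solvation model based on density) continuum model of acetonitrile, at B3LYP-D3(BJ)/def2-SVP, in electronic energy. The barrier, counted from the separated molecules, rises by 1.9 kcal/mol on the way from the gas phase into a conductor-like polarizable continuum model of toluene, at B3LYP-D3(BJ)/def2-SVP, in electronic energy, and the barrier, counted from the separated molecules, rises by 3.4 kcal/mol on the way from the gas phase into the SMD (solvation model based on density) continuum model of toluene, at B3LYP-D3(BJ)/def2-SVP, in electronic energy.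

Where does the step lead? The path shows a reaction energy that comes to -27.2 kcal/mol in electronic energy between the minima at the two ends of the path at B3LYP-D3(BJ)/def2-SVP in the gas phase. The calculation reaches a reaction energy that comes to -37.3 kcal/mol in electronic energy between the minima at the two ends of the path at ωB97M-V/def2-TZVP//B3LYP-D3(BJ)/def2-SVP in the gas phase.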